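On the whiteboard we have one molecule, an isopropenyl carbamate: a vinylic carbon that bears a methyl group and a methylene end is joined through oxygen to a carbonyl carbon, and that carbon carries the amino group. The whole change reads `C=[C:8](C)[O:4][C:9](=O)[NH2:5]>>C=[C:8](C)[NH2:5].O=[C:9]=[O:4]`. Carbon dioxide leaves and an enamine stays: C8-N5 forms, C8-O4 breaks, C9-N5 breaks. The reacting atoms close a ring of four atoms at the transition state, and the product end of the path is one complex in which the product molecules lie side by side.

Bond by bond, the Wiberg order (IAO basis, at B3LYP-D3(BJ)/def2-SVP) at the reactant end of the path, then at the transition state, then at the product end: C8-N5 0.00, 0.52, 1.12; C8-O4 0.97, 0.47, 0.00; C9-N5 1.17, 0.83, 0.02; C9-O4 0.98, 1.30, 1.92.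

C8-O4 is the link from the vinylic carbon to the ester oxygen, and C9-N5 is the link from the carbonyl carbon to the amino nitrogen; in the calculation, of the bonds that form or break, C8-O4, which breaks, has come furthest at the transition state, 51% of its change in bond order, and C9-N5, which breaks, least, 30%. Over the bonds that form or break (C8-N5, C8-O4 and C9-N5), and not over those that only change their order, the synchronicity at the transition state comes to 0.85; at 1 all of them would have gone through the same share of their change in bond order. The transition state has a single imaginary frequency of 712i cm-1; of the stretching of the three forming and breaking bonds in that mode C8-N5 makes up the largest share, 50%.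

Again reactant end, transition state, product end of the path: the labelled atoms' IAO charges, at B3LYP-D3(BJ)/def2-SVP, in e: C8 0.21, 0.26, 0.14; O4 -0.34, -0.43, -0.35; C9 0.58, 0.58, 0.68; N5 -0.52, -0.41, -0.50.

N5 is the nitrogen of the amino group; it keeps its two hydrogens on both sides of the drawing and exchanges the carbonyl carbon for the vinylic carbon as its neighbour. Computed, the largest shift toward positive charge among the labelled atoms on the way to the transition state is N5's: 0.11 e. Reactant end of the path, transition state, product end: in that order, the sum of the Wiberg orders of the changing bonds that end at one atom: N5 (C8-N5 and C9-N5): 1.17, 1.35, 1.14, the transition state's the highest of the three.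

For the passage of the amino group from C9 to C8 through the ring of four atoms, we write down a 60.0 kcal/mol barrier in electronic energy above the minimum at the reactant end of the path at ωB97M-V/def2-TZVP//B3LYP-D3(BJ)/def2-SVP in the gas phase.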